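`CC[C:9]#[N+:2][O-:4].CO/[CH:7]=[CH:5]/C#N`

Two bonds have to be made: C9-C5 forms and O4-C7 forms. Nothing is broken outright in the drawn structures. The triple bond C9-N2 drops to a double bond, and the double bond C5-C7 drops to a single bond.

Which molecules bring these atoms? The nitrile oxide `CC[C:9]#[N+:2][O-:4]` carries C9, N2 and O4 in a row, with an ethyl group on C9 and the formal negative charge on O4. The alkene `CO/[CH:7]=[CH:5]/C#N` carries C7, which bears the methoxy group, and C5, which bears the cyano group. With labels the step is `CC[C:9]#[N+:2][O-:4].CO/[CH:7]=[CH:5]/C#N>>CC[C:9]1=[N:2][O:4][C@H:7](OC)[C@H:5]1C#N`.

What comes out? The product `CCC1=NO[C@H](OC)[C@H]1C#N` holds a ring of five atoms as drawn, in which the oxygen of the nitrile oxide is joined to the carbon with the methoxy group, and the carbon with the ethyl group is joined to the carbon with the cyano group.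

What does the passage look like? At the saddle point the reacting atoms C9, N2, O4, C7 and C5 form a ring of five atoms. This saddle point and the minima on both sides were optimised at B3LYP-D3(BJ)/def2-SVP in the gas phase; every other level is a single point on those geometries.

How high is the barrier, and how does the number differ when other levels are asked about the same structures? A convention is needed before any energy is named: unless something else is named, an energy here is an electronic energy at B3LYP-D3(BJ)/def2-SVP in the gas phase, and a barrier is counted from the separated molecules.

What is the barrier at the level of the geometry itself? The calculation finds a 7.8 kcal/mol barrier in electronic energy above the separated molecules at B3LYP-D3(BJ)/def2-SVP in the gas phase.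

What do the other levels return, taken one basis set and then one functional after another? The second basis set yields a 6.6 kcal/mol barrier in electronic energy above the separated molecules at B3LYP-D3(BJ)/6-31G(d)//B3LYP-D3(BJ)/def2-SVP in the gas phase. With the other functional and the basis set of the geometry there is an 11.5 kcal/mol barrier in electronic energy above the separated molecules at ωB97X-D/def2-SVP//B3LYP-D3(BJ)/def2-SVP in the gas phase. The last single point comes out as a 14.7 kcal/mol barrier in electronic energy above the separated molecules at ωB97X-D/def2-TZVP//B3LYP-D3(BJ)/def2-SVP in the gas phase.

What does the step release at these four levels? At the geometry's own level the computed value is a reaction energy of -38.1 kcal/mol in electronic energy between the separate, relaxed molecules of the two sides at B3LYP-D3(BJ)/def2-SVP in the gas phase. Next stands a reaction energy of -41.5 kcal/mol in electronic energy between the separate, relaxed molecules of the two sides at B3LYP-D3(BJ)/6-31G(d)//B3LYP-D3(BJ)/def2-SVP in the gas phase. Then come a reaction energy of -44.6 kcal/mol in electronic energy between the separate, relaxed molecules of the two sides at ωB97X-D/def2-SVP//B3LYP-D3(BJ)/def2-SVP in the gas phase and a reaction energy of -40.6 kcal/mol in electronic energy between the separate, relaxed molecules of the two sides at ωB97X-D/def2-TZVP//B3LYP-D3(BJ)/def2-SVP in the gas phase.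

How far does each barrier stand from that of the geometry's own level? In the same order of levels: set against B3LYP-D3(BJ)/def2-SVP, B3LYP-D3(BJ)/6-31G(d)//B3LYP-D3(BJ)/def2-SVP lowers the barrier, counted from the separated molecules, by 1.2 kcal/mol, both in electronic energy in the gas phase. Set against B3LYP-D3(BJ)/def2-SVP, ωB97X-D/def2-SVP//B3LYP-D3(BJ)/def2-SVP raises the barrier, counted from the separated molecules, by 3.7 kcal/mol, both in electronic energy in the gas phase. Set against B3LYP-D3(BJ)/def2-SVP, ωB97X-D/def2-TZVP//B3LYP-D3(BJ)/def2-SVP raises the barrier, counted from the separated molecules, by 6.9 kcal/mol, both in electronic energy in the gas phase.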